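What could a forecaster know before any calculation? It saw the two structures, their labelled atoms, the bonds that change, the level and the medium, and it saw no number from the calculation. Partner A is `[CH2:1]=[S+:3][O-:2]`, which bears C1, O2 and S3, and partner B is `[CH:8]#[C:5]C(C)=O`, which bears C5 and C8. As drawn, C5 carries the acetyl group and C8 carries the terminal hydrogen. Two bonds form, C1-C8 and O2-C5, and the drawn product holds a five-membered ring of C1, S3, O2, C5 and C8.

What can be reasoned from that alone? The forecaster reasoned that the acetyl group would make C8 the receiving end of the alkyne. It thought that C1 would be the more nucleophilic end of partner A. The forecaster expected C1-C8 to be the shorter contact at the saddle point, and it expected O2-C5 to be still long. The forecaster judged partner A to be only a moderate dipole. It reasoned that the acetyl group would give limited activation and that the linear alkyne would have to bend. It expected the strongly favourable ring closure to act against these costs. The forecaster inferred a value for the barrier from this balance. It concluded that the transition state should sit centrally on the path.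

Each of these claims needs its own test, and the test needs a structure. Does anything stand between the two ends of the path? In the calculation, the path runs in one stage.

How long is the carbon-carbon contact at the saddle point? The optimised structure has C1-C8 at 2.07 Å at the transition state, and the forecast of 2.12 Å for C1-C8 was 0.05 Å too long, which counts as a hit. The oxygen end needs the same check. Here the calculation places O2-C5 at 2.49 Å. The forecast of 2.48 Å for O2-C5 was 0.01 Å too short, which counts as a hit.

A length alone leaves a doubt, for it needs a yardstick. The finished ring supplies one, with C1-C8 at 1.50 Å at the product end of the path and O2-C5 at 1.36 Å. A second measure is still wanted, and for it bond orders are Wiberg bond orders in the IAO basis and charges are IAO charges, at B3LYP-D3(BJ)/def2-SVP. How much bonding exists in the two new contacts? The saddle point carries a C1-C8 bond order of 0.41 at the transition state and an O2-C5 bond order of 0.18. What of the bonds that must give up order? The same structure carries a C1-S3 bond order of 1.35, a C8-C5 bond order of 2.47 and an S3-O2 bond order of 1.22.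

Bond orders still have to be set against their whole journey. C1-C8 stands at 40% of its change in bond order, and O2-C5 stands at 17% of its change in bond order. The two forming bonds have made 28% of their change in bond order on average, with a synchronicity of 0.59 at the transition state. Where on the path does that place the saddle point? The blind forecast that the transition state would be central does not hold: the saddle point is early.

That leaves the question of cost. Energies are given in electronic energy at ωB97M-V/def2-TZVP//B3LYP-D3(BJ)/def2-SVP in the gas phase, unless something else is named, and a barrier is counted from the complex of the two partners. What does the whole step deliver? It comes with a -49.6 kcal/mol reaction energy in electronic energy between the minima at the two ends of the path at ωB97M-V/def2-TZVP//B3LYP-D3(BJ)/def2-SVP in the gas phase. The climb is a separate matter, and it has parts that can be weighed one by one: the bending of each partner and the attraction between them. The electronic distortion energy of partner A at B3LYP-D3(BJ)/def2-SVP in the gas phase, 11.1 kcal/mol, is larger than that of partner B, 7.5 kcal/mol. The 11.1 kcal/mol of electronic energy to distort partner A, the 7.5 kcal/mol of electronic energy to distort partner B and the electronic interaction energy of -12.0 kcal/mol between them add up to the barrier of 6.6 kcal/mol in electronic energy above the separated molecules at B3LYP-D3(BJ)/def2-SVP in the gas phase. One height is still to be established, and it is a 24.0 kcal/mol barrier in electronic energy above the complex of the two partners at ωB97M-V/def2-TZVP//B3LYP-D3(BJ)/def2-SVP in the gas phase. The blind forecast of 18.0 kcal/mol for the barrier in electronic energy above the complex of the two partners at ωB97M-V/def2-TZVP//B3LYP-D3(BJ)/def2-SVP in the gas phase was 6.0 kcal/mol too low.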